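In `[CH:9]#[N+:2][CH2-:8].CC(C)(C)[C:5]#[C:6]C>>CC(C)(C)[C:5]1=[C:6](C)[CH:9]=[N:2][CH2:8]1` the bonds to be made are C9-C6 and C8-C5, and no pair of atoms comes apart. As drawn, from left to right, this step is a 1,3-dipolar cycloaddition of a nitrile ylide to an alkyne. The ylide is a chain of three heavy atoms: C9 bears one hydrogen and is triply bonded to N2, which carries the formal positive charge, and N2 is singly bonded to C8, a methylene end with the formal negative charge. The alkyne is unsymmetrical: a tert-butyl group stands on C5 and a methyl group on C6. C9-C6 joins the hydrogen-bearing end of the ylide to the methyl-bearing carbon, and C8-C5 joins the methylene end to the tert-butyl-bearing carbon. The product has a new five-membered ring of C5, C6, C9, N2 and C8, and it carries no formal charges. In that ring C6-C5 drops to a double bond, and C9 is doubly bonded to N2. C8 is now a ring methylene between N2 and C5. Electronic energies in the gas phase, barriers from the complex of the two partners; both levels on geometries from B3LYP-D3(BJ)/def2-SVP. This step's barrier is 17.9 kcal/mol at B3LYP/def2-SVP and 14.9 kcal/mol at B3LYP-D3(BJ)/def2-SVP: it moves by -3.0 kcal/mol. Among the 42 steps of its class computed alike the median move is -1.7 kcal/mol; between -2.8 kcal/mol and -0.5 kcal/mol lie eight of ten: this step lies under the lower end of that span. Take the barrier at B3LYP/def2-SVP of a next step computed alike and add the median of its class; the barrier at B3LYP-D3(BJ)/def2-SVP should lie within 1.2 kcal/mol of that: eight of ten or more of the counted steps lay inside. Left as it stands, this step's 17.9 kcal/mol at B3LYP/def2-SVP lies 3.0 kcal/mol from its barrier at B3LYP-D3(BJ)/def2-SVP; the sum with the median, 16.2 kcal/mol, is 1.3 kcal/mol off, outside the allowance. This step is one of the 42 steps counted.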